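A forecaster saw the structures of this step, the list of bonds that change, the level and the medium, and no number from the calculation. The reaction as drawn is `C[C:9](=O)[C@@H:1](N)[CH2:8][OH:5]>>N[CH:1]=[CH2:8].C[C:9](=O)[OH:5]`. On the left, C1 carries the amino group and stands between C9, the carbonyl carbon of a methyl ketone, and C8, a methylene carbon. C8 carries a hydroxyl group through O5. On the right stand two molecules: an alkene with the amino group on C1, and a carboxylic acid built on C9 whose hydroxyl oxygen is O5. O5 thus moves from C8 to C9. C9-O5 forms, C1-C9 and C8-O5 break, and C1-C8 rises to a double bond. The four atoms C1, C9, O5 and C8 are the reacting atoms, and at the transition state they form a ring of four atoms.

The forecaster pictured O5 swinging onto C9 while its bond to C8 loosened and C1-C9 cleaved. A cyclic arrangement of this size was thought to be poorly aligned for orbital overlap, and the forecaster reasoned that this would make up the main cost of the barrier. The forecaster argued that the amino group on C1 would soften that cost as a donor. It reasoned that the emerging pi bond between C1 and C8 would carry the electrons away from the stretching bonds. The forecaster expected enamine-like character at the saddle point, with a partial positive charge at C8 that it mistakenly thought the nitrogen lone pair would stabilize; that lone pair would stabilize a positive charge at C1, and in the enamine it makes C8 electron-rich. The carbonyl carbon C9 should be a willing acceptor for the incoming oxygen. These influences were expected to combine into one estimate of the barrier. The forecaster expected C1-C9 to be substantially stretched at the saddle point. It reasoned that C9-O5 would be longer than a normal single bond and inside van der Waals contact. The forecaster concluded that both partial bonds would lie roughly midway between their reactant and product values, and that the transition state would be central.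

The energies come next. For these, unless something else is named, an energy here is an electronic energy at B3LYP-D3(BJ)/def2-SVP in the gas phase, and a barrier is counted from the minimum at the reactant end of the path. The calculation gives a barrier in electronic energy above the minimum at the reactant end of the path at B3LYP-D3(BJ)/def2-SVP in the gas phase that comes to 62.7 kcal/mol. The blind forecast of 52.0 kcal/mol for the barrier in electronic energy above the minimum at the reactant end of the path at B3LYP-D3(BJ)/def2-SVP in the gas phase lies 10.7 kcal/mol under the calculated value. The overall step carries a -13.5 kcal/mol reaction energy in electronic energy between the minima at the two ends of the path at B3LYP-D3(BJ)/def2-SVP in the gas phase.

Attention turns to the carbon-carbon bond that breaks at C9. Its calculated course runs from C1-C9 measuring 1.54 Å at the reactant end of the path to C1-C9 measuring 1.95 Å at the transition state. The forecast of 2.15 Å for C1-C9 is 0.20 Å longer than the calculated value. The new carbon-oxygen bond appears with C9-O5 measuring 1.34 Å at the product end of the path and with C9-O5 measuring 1.69 Å at the transition state. The forecast of 1.85 Å for C9-O5 is 0.16 Å longer than the calculated value. The other carbon-oxygen bond shows C8-O5 measuring 1.42 Å at the reactant end of the path and C8-O5 measuring 1.93 Å at the transition state.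

Electron bookkeeping adds a second measure of the same geometry. Here, by bond order is meant the Wiberg bond order in the IAO basis, by charge the IAO charge. The optimised structure has a bond order of 0.57 for C9-O5 at the transition state, a bond order of 0.46 for C1-C9 and a bond order of 0.40 for C8-O5. The bond between the two alkene carbons carries a bond order of 1.29 for C1-C8. The motion over the barrier appears as a single imaginary frequency of 767i cm-1. Of the stretching of the three forming and breaking bonds in the imaginary mode, C1-C9 makes up 40%, and of the stretching of the three forming and breaking bonds in the imaginary mode, C8-O5 makes up 36%. Of the stretching of the three forming and breaking bonds in the imaginary mode, C9-O5 makes up 24%.

Progress along each bond is the remaining question. C9-O5 has made 50% of its change in bond order at the transition state, and C1-C9 has made 51% of its change in bond order. C8-O5 has made 61% of its change in bond order. The three forming and breaking bonds have made 54% of their change in bond order on average. The blind forecast that the transition state would be central holds: the saddle point is central.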